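What has to be known before any energy is worth asking for? To begin with, what stands on the atoms that react. Here is the reaction as drawn: `C[C:7](C)=[N+:8]=[N-:2].C[C:3](C1CCC1)=[CH2:6]>>C[C:7]1(C)[N:8]=[N:2][CH2:6][C@@:3]1(C)C1CCC1`. On the left, C7 carries two methyl groups and is bonded to N8, and N2 is the end of the nitrogen chain. In the alkene, C3 carries a methyl group and a cyclobutyl ring, while C6 is a methylene end. Reading across the arrow, two bonds form, C7-C3 and N2-C6. They close a five-membered ring made of C7, N8, N2, C6 and C3. C3-C6 drops to a single bond. C7-N8 drops to a single bond as well. The four-membered ring on C3 stands unchanged in the product as drawn.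

As drawn, from left to right, this step is a 1,3-dipolar cycloaddition of a diazo compound to an alkene.

At the saddle point the reacting atoms form a ring of five atoms. That saddle point and the minima on both sides were optimised at B3LYP-D3(BJ)/def2-SVP in gas phase, and every other level here is a single point on those geometries. A careful reader now has three things to ask. How high is the barrier at the geometry's own level? What does each other level give for it? And what does each give for the reaction energy?

What follows is electronic energy at B3LYP-D3(BJ)/def2-SVP in the gas phase, with each barrier counted from the separated molecules, wherever nothing else is named. The calculation places this step at a 14.1 kcal/mol barrier at B3LYP-D3(BJ)/def2-SVP in the gas phase, in electronic energy, above the separated molecules. Between the two sides it finds a reaction energy of -31.5 kcal/mol at B3LYP-D3(BJ)/def2-SVP in the gas phase, in electronic energy, between the separate, relaxed molecules of the two sides.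

Does a barrier at one level say what another level gives? That has to be checked name by name. At the first name the step comes out with a 25.5 kcal/mol barrier at B3LYP/def2-SVP//B3LYP-D3(BJ)/def2-SVP in the gas phase, in electronic energy, above the separated molecules. Its two sides stand at a reaction energy of -20.1 kcal/mol at B3LYP/def2-SVP//B3LYP-D3(BJ)/def2-SVP in the gas phase, in electronic energy, between the separate, relaxed molecules of the two sides. What is the shift against the geometry's own level? In electronic energy in the gas phase, the change from B3LYP-D3(BJ)/def2-SVP to B3LYP/def2-SVP//B3LYP-D3(BJ)/def2-SVP raises the barrier, counted from the separated molecules, by 11.4 kcal/mol.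

The same questions go to the next name. The step now shows a 14.4 kcal/mol barrier at PBE0-D3(BJ)/def2-SVP//B3LYP-D3(BJ)/def2-SVP in the gas phase, in electronic energy, above the separated molecules. For the two sides the calculation has a reaction energy of -39.6 kcal/mol at PBE0-D3(BJ)/def2-SVP//B3LYP-D3(BJ)/def2-SVP in the gas phase, in electronic energy, between the separate, relaxed molecules of the two sides. And the shift? In electronic energy in the gas phase, the change from B3LYP-D3(BJ)/def2-SVP to PBE0-D3(BJ)/def2-SVP//B3LYP-D3(BJ)/def2-SVP moves the barrier, counted from the separated molecules, by 0.3 kcal/mol: the two values count as about the same.

One name remains. What stands there for this saddle point? The computed value is a 19.5 kcal/mol barrier at M06-2X/def2-TZVP//B3LYP-D3(BJ)/def2-SVP in the gas phase, in electronic energy, above the separated molecules. The two sides come to a reaction energy of -35.3 kcal/mol at M06-2X/def2-TZVP//B3LYP-D3(BJ)/def2-SVP in the gas phase, in electronic energy, between the separate, relaxed molecules of the two sides. The last question is the shift once more. In electronic energy in the gas phase, the change from B3LYP-D3(BJ)/def2-SVP to M06-2X/def2-TZVP//B3LYP-D3(BJ)/def2-SVP raises the barrier, counted from the separated molecules, by 5.4 kcal/mol.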